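Let us put both partners on the board and read them. In `FC(F)(F)/[CH:7]=[CH:3]/[CH:6]=[CH2:4]` the trifluoromethyl group stands on C7, one end of the diene, and C4 at the other end is a methylene carbon. In `O=C1N(C2CC2)C(=O)[CH:2]=[CH:1]1` the alkene carbons C1 and C2 each carry a carbonyl carbon of a five-membered ring, and the nitrogen between those carbonyls bears the cyclopropyl group.

We draw the new bonds. C4-C1 forms at the methylene end, and C7-C2 forms at the end with the trifluoromethyl group. Inside the diene, C6-C3 rises to a double bond. C4-C6 drops to a single bond, C3-C7 drops to a single bond, and C1-C2 drops to a single bond too. The reacting atoms make a ring of six at the transition state.

Both paths make exactly these bonds, so the fork lies in the name, exo or endo. The exo path ends in `O=C1[C@H:2]2[C@H:7](C(F)(F)F)[CH:3]=[CH:6][CH2:4][C@H:1]2C(=O)N1C1CC1` and the endo path ends in `O=C1[C@@H:2]2[C@@H:1]([CH2:4][CH:6]=[CH:3][C@@H:7]2C(F)(F)F)C(=O)N1C1CC1`. As labelled, the two products differ in their configuration at C7.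

What would someone holding only these drawings say? The forecaster reasoned that the trifluoromethyl group would leave the diene electron-poor and weaken the usual electronic match. It reasoned that dispersion contact between the five-membered ring and the diene framework would still favour the endo approach. The forecaster thought that repulsion between the fluorines and the carbonyl oxygens would work against endo. It judged that the cyclopropyl group would affect the two paths about equally. The forecaster expected that these effects would trim the margin and that the endo transition state would still lie below the exo one.

Unless something else is named, an energy here is an electronic energy at ωB97M-V/def2-TZVP on geometries from B3LYP-D3(BJ)/def2-SVP in the gas phase, and a barrier is counted from the separated molecules. On the order of the two barriers, the blind forecast that the endo path would have the lower barrier holds: the barrier in electronic energy above the separated molecules at ωB97M-V/def2-TZVP//B3LYP-D3(BJ)/def2-SVP in the gas phase on the endo path, 13.3 kcal/mol, is lower than that on the exo path, 17.8 kcal/mol. The blind forecast of 1.5 kcal/mol for the gap by which the endo path would lie below the other, both barriers taken in electronic energy above the separated molecules at ωB97M-V/def2-TZVP//B3LYP-D3(BJ)/def2-SVP in the gas phase, came out 3.0 kcal/mol too small.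

On one energy axis, the barrier in electronic energy above the separated molecules at ωB97M-V/def2-TZVP//B3LYP-D3(BJ)/def2-SVP in the gas phase of the exo path lies 4.5 kcal/mol above that of the endo path. The endo path is favoured over the exo path, of the paths computed.

What do the forming bonds look like at each saddle point? We fix one convention for this: by bond order is meant the Wiberg bond order in the IAO basis, at B3LYP-D3(BJ)/def2-SVP. Drawing in the distances, C4-C1 at the exo transition state, 2.22 Å, is shorter than C7-C2, 2.35 Å. Next to it on the board, C7-C2 at the endo transition state, 2.32 Å, is longer than C4-C1, 2.22 Å. In terms of progress, at the endo transition state, C4-C1 and C7-C2 are about equally far along. Across the two geometries, the two paths are about the same in the C4-C1 distance, the C7-C2 distance, the share of its change in bond order that C4-C1 has made and the share of its change in bond order that C7-C2 has made, all at the transition state. As for the position along the path, the transition state is early in both paths.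

We turn to the product side, where the reaction energy in electronic energy between the separate, relaxed molecules of the two sides at ωB97M-V/def2-TZVP//B3LYP-D3(BJ)/def2-SVP in the gas phase on the exo path, -52.0 kcal/mol, is lower than that on the endo path, -48.1 kcal/mol. For one last line on the board, the barrier in electronic energy above the separated molecules at B3LYP-D3(BJ)/def2-SVP in the gas phase on the exo path, 10.1 kcal/mol, is higher than that on the endo path, 5.5 kcal/mol.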